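Notes to self, on `O[CH:6]=[O:5].C=[CH:4][N:8](C)C>>C=[CH:4][O:5][CH:6](O)[N:8](C)C`: the bonds to make are N8-C6 and C4-O5, the bond to break is N8-C4, and C6-O5 drops to a single bond. The steps of its class are taken from two public data sets and computed anew: those in which the same pattern of bonds between the same elements forms, breaks and changes in order.

Now the two molecules. The first, `[O:5]=[CH:6]O`, is formic acid. Its carbon C6 carries a hydrogen, a hydroxyl group and the doubly bonded oxygen O5, and O5 has no other partner. The second, `C=[CH:4][N:8](C)C`, is an enamine, dimethylvinylamine. Its C4 is the inner carbon of the vinyl group: it carries one hydrogen, the double bond to the terminal methylene carbon, and N8. N8 carries C4 and two methyl groups, with no hydrogen on it. Both molecules are neutral as drawn, with no formal charge on any atom.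

Four atoms carry all the bond changes: C4, O5, C6 and N8. N8 leaves C4 and attaches to C6, and O5, which stays on C6, takes the place on C4 that N8 held. At the saddle point these reacting atoms form a ring of four atoms.

A good deal stays untouched as drawn. The vinyl double bond stays where it is, and so do the hydrogen on C4 and the two methyl groups on N8. The hydrogen and the hydroxyl group on C6 also stay in place, and every hydrogen remains on the atom that holds it in the reactants.

What is new in the product, `C=[CH:4][O:5][CH:6](O)[N:8](C)C`: O5 is an ether oxygen linking the vinyl carbon C4 to C6, and C6 is a saturated carbon bearing a hydrogen, the hydroxyl group, O5 and the dimethylamino group through N8.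

Electronic energies in the gas phase, barriers from the separated molecules; both levels on geometries from B3LYP-D3(BJ)/def2-SVP. This step's barrier reads 61.4 kcal/mol at B3LYP/def2-SVP and 55.6 kcal/mol at B3LYP-D3(BJ)/def2-SVP, a move by -5.8 kcal/mol. The 121 steps of its class computed alike show -5.4 kcal/mol in the median for that change, eight of ten between -7.3 kcal/mol and -4.1 kcal/mol: this step lies inside that span. A next step of this class computed alike: its barrier at B3LYP/def2-SVP plus the class's median, give or take 1.9 kcal/mol, is what to expect at B3LYP-D3(BJ)/def2-SVP: it held in eight of ten or more of these steps. For this step too the sum came within the allowance: 56.0 kcal/mol, 0.4 kcal/mol from its barrier at B3LYP-D3(BJ)/def2-SVP; taken as it is, the barrier at B3LYP/def2-SVP misses that at B3LYP-D3(BJ)/def2-SVP by 5.8 kcal/mol; this step is one of the 121 steps counted.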